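A: The forecaster could see the structures and the bonds that change, and it could see no number from the calculation. The step as drawn is `[c:7]1([cH:1][c:8](OC)c(OC)cc1)N[C@@]1(C(=O)N(C2CCCCC2)C(=O)/C1=C/c1ccccc1)c1ccc(Br)cc1.[CH3:3]>>c1ccccc1/C=C1\[C@](C(=O)N(C2CCCCC2)C1=O)(c1ccc(cc1)Br)N[C:7]1C=CC(OC)=[C:8](OC)[C@H:1]1[CH3:3]`. The step is an attack of a small carbon radical at a ring carbon of a six-membered aromatic ring.

B: What stands around the reacting carbon?

A: C1 bears hydrogen and lies between C7, which carries the amino nitrogen, and C8, which carries a methoxy group. C3 is the carbon of the methyl radical. In the product C1 bears both hydrogen and C3, and the unpaired electron is drawn on C7.

B: What did the forecaster make of that?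

A: The forecaster reasoned that the new carbon-carbon sigma bond should largely repay what the ring gives up. It expected an exothermic step with an early transition state.

B: And the character of the radical?

A: The forecaster judged the methyl radical nearly neutral, so it expected little polar help from the ring. The forecaster thought the amino group on C7 should stabilise the developing radical slightly. The forecaster reasoned that the substituents flanking C1 should work against this. It expected these effects nearly to cancel.

B: What would the free energy add to the electronic barrier?

A: The forecaster reasoned that joining two species at one atmosphere should cost translational and rotational entropy. It expected that cost to come on top of the electronic barrier.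

B: And the forming bond?

A: The forecaster reasoned that an early transition state should leave C1-C3 long.

B: Which energies are we reading now?

A: Values are gas-phase free energy (low modes after Grimme, 1 atm and 298 K), counted from the separate molecules. The energies and structures were produced by a neural network potential named OrbMol v2.

B: How high is the climb?

A: The step faces an 18.8 kcal/mol barrier. The blind forecast of 17.5 kcal/mol for the barrier was 1.3 kcal/mol too low. The path was traced from one starting conformer.

B: And the balance of the step?

A: The step comes with a reaction energy that comes to -3.9 kcal/mol between the separate, relaxed molecules of the two sides.

B: What about the ring bonds on either side of C1?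

A: The ring gives a C7-C1 length of 1.40 Å at the path's start and C1-C8 measuring 1.38 Å at the reactant end. Then come C7-C1 measuring 1.43 Å at the transition state and C1-C8 measuring 1.41 Å in the transition structure. The computed ring closes this set with C7-C1 of length 1.50 Å at the product end and C1-C8 measuring 1.50 Å at the path's end.

B: And the new bond itself?

A: The optimised structures have C1-C3 measuring 1.55 Å in the path's last minimum and C1-C3 measuring 2.18 Å in the transition structure. The forecast of 2.29 Å for C1-C3 turned out 0.11 Å too long. The potential mimics ωB97M-V in def2-TZVPD. The energy of the separated reactants was raised by four tenths of a kcal/mol, to match DFT on similar steps.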